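Class, here is all the forecaster had in front of it: `c1(ccc(F)cc1)/[N:5]=[CH:8]/c1c(-c2ccccc2)scc1.C1CC[N:10]([C@@H]1[C:6]([OH:1])=O)[C:7]1CCOC[CH:11]=1>>s1c(c([C@H:8]([NH:5]c2ccc(cc2)F)[C@@H:11]2/[C:7](CCOC2)=[N+:10]2/CCC[C@H]2[C:6]([O-:1])=O)cc1)-c1ccccc1`. What came to mind at once? The forecaster thought that a neutral imine would be a poor electrophile until protonated. It expected proton transfer to run ahead of bond formation, with the acid delivering H1 from O1 to N5. The forecaster judged N5 much more basic than the carboxylate oxygen once charge builds, so H1 should stand close to N5 in the transition state. That would put N5-H1 near the length of a normal bond.

What about the new carbon-carbon bond? The forecaster pictured C8 as an activated, iminium-like electrophile, and it expected a C8-C11 distance suited to enamine attack on such a centre.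

And how high should the barrier be? The forecaster expected the thiophene on C8 to donate electron density, which should make C8 slightly less electrophilic. It reasoned that the ring oxygen would slightly weaken the nucleophilicity of C11 through induction. The forecaster argued that separated charges in the gas phase would be stabilised only by their proximity, and it concluded that this charge separation would weigh on the barrier.

Now read the drawn structures with me. What has to change? In the reactants H1 sits on O1, one double bond joins N5 and C8, and another joins C7 and C11. In the product C8-C11 is a new bond, N5-H1 is a new bond, and H1-O1 is lost. N5-C8 and C7-C11 drop to single bonds, and N10-C7 becomes a double bond. The product carries a formal positive charge on N10 and a formal negative charge on O1.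

The step is an addition of a proline enamine to an imine.

Both energies and geometries rest on a neural network potential, OrbMol v2.

Before you read on, the scale is gas-phase free energy (Grimme's treatment of low modes, 298 K, 1 atm), from the two partners' complex.

So how high is the climb? This step faces a barrier that comes to 18.7 kcal/mol; the blind guess of 15.0 kcal/mol for the barrier ended up 3.7 kcal/mol too low. Just one starting arrangement and conformer of the partners was followed.

What of the two sides of the step? The calculation gives a reaction energy that comes to 6.5 kcal/mol from one end of the path to the other.

Look next at the carbon-carbon contact. The saddle point shows C8-C11 at 2.22 Å in the transition structure, and the forecast of 2.05 Å for C8-C11 lay 0.17 Å too short. Compare the product, which has C8-C11 of length 1.59 Å at the end of the path.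

How far has each bond changed at the saddle point? Here GFN2-xTB provided the Wiberg bond orders. For the carbon framework you read a bond order of 0.33 for C8-C11 at the transition state and a bond order of 1.38 for C7-C11. Around the two nitrogens you read a bond order of 1.35 for N5-C8 and a bond order of 1.37 for N10-C7.

Now the acid. The reactant side has an H1-O1 distance of 0.98 Å at the reactant end of the path. The saddle point has an H1-O1 separation of 1.73 Å at the transition state, and there you also find a bond order of 0.07 for H1-O1 and a bond order of 1.44 for O1-C6.

Where does that leave the proton on nitrogen? The bond orders give a bond order of 0.83 for N5-H1. In the product you find N5-H1 of length 1.02 Å in the path's last minimum. The saddle point holds an N5-H1 distance of 1.04 Å at the saddle, and the forecast of 1.20 Å for N5-H1 proved 0.16 Å too long. The potential stands in for ωB97M-V in def2-TZVPD. One shift fitted to DFT on like steps lowered the energy of the saddle point by three tenths of a kcal/mol.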